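Start from the bare drawing: `FC(F)(F)[C:2]#[CH:4].C[S:8][OH:1]>>C[S@@:8](/[CH:4]=[CH:2]/C(F)(F)F)=[O:1]`. The forecaster pictured the whole change as one cyclic move. As drawn, from left to right, this step is a syn addition of a sulfenic acid to an alkyne over five centres, giving the vinyl sulfoxide. Partner A is `[CH:4]#[C:2]C(F)(F)F`, which bears C2 and C4, and partner B is `C[S:8][OH:1]`, which bears O1, H1 and S8.

Read the drawing atom by atom. In partner A, C4 is the end carbon of the triple bond and carries a hydrogen, while C2 carries the trifluoromethyl group. In partner B, S8 carries a methyl group and the hydroxyl group made of O1 and H1. On the right of the arrow, S8 has picked up C4 and kept O1, with O1-S8 rising from a single to a double bond, the former H1 now sits on C2, and C2 and C4 are joined by a double bond. Two bonds form, C2-H1 and C4-S8, and one breaks, O1-H1.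

The forecaster reasoned that the sulfur-carbon bond would form ahead of the proton transfer. It reasoned that the oxygen-hydrogen bond should be only modestly stretched at the saddle point, and that the forming carbon-hydrogen bond should still be long. The forecaster expected the cyclic array to cost some energy, and it expected good charge stabilization from the trifluoromethyl group. The forecaster guessed a figure for the barrier on those two counts. The forecaster thought a strongly energy-releasing step on an activated alkyne should keep the transition state from coming late. The forecaster concluded that the transition state would be central, with bond formation partly advanced and the proton transfer midway.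

Now the calculated structure. The new bond to hydrogen ends up with C2-H1 at 1.10 Å at the product end of the path, and the optimised saddle point has C2-H1 at 1.61 Å at the transition state. The forecast of 1.45 Å for C2-H1 was 0.16 Å too short. Next comes the bond that has to give up that hydrogen. The reactant has O1-H1 at 0.97 Å at the reactant end of the path, and the saddle point has O1-H1 at 1.07 Å at the transition state. The forecast of 1.20 Å for O1-H1 was 0.13 Å too long. For the sulfur and the end carbon, the saddle point has C4-S8 at 2.35 Å, and the product has C4-S8 at 1.81 Å at the product end of the path.

Then the energy side of the step. The level is ωB97M-V/def2-TZVP//B3LYP-D3(BJ)/def2-SVP in the gas phase and the energies are given in electronic energy, unless something else is named; a barrier is counted from the separated molecules. The whole step comes to a -37.9 kcal/mol reaction energy in electronic energy between the separate, relaxed molecules of the two sides at ωB97M-V/def2-TZVP//B3LYP-D3(BJ)/def2-SVP in the gas phase. What does it cost to bend the two molecules into shape at the saddle point? The electronic distortion energy of partner A at B3LYP-D3(BJ)/def2-SVP in the gas phase, 17.4 kcal/mol, is larger than that of partner B, 8.0 kcal/mol. The 17.4 kcal/mol of electronic energy to distort partner A, the 8.0 kcal/mol of electronic energy to distort partner B and the electronic interaction energy of -22.1 kcal/mol between them add up to the barrier of 3.3 kcal/mol in electronic energy above the separated molecules at B3LYP-D3(BJ)/def2-SVP in the gas phase. The climb comes out as a barrier of 8.7 kcal/mol in electronic energy above the separated molecules at ωB97M-V/def2-TZVP//B3LYP-D3(BJ)/def2-SVP in the gas phase. The blind forecast of 22.0 kcal/mol for the barrier in electronic energy above the separated molecules at ωB97M-V/def2-TZVP//B3LYP-D3(BJ)/def2-SVP in the gas phase was 13.3 kcal/mol too high.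

Which way does charge move between the partners? The gap from the HOMO of partner B to the LUMO of partner A at B3LYP-D3(BJ)/def2-SVP, 5.8 eV, is smaller than the gap from the HOMO of partner A to the LUMO of partner B at B3LYP-D3(BJ)/def2-SVP, 8.8 eV. The charges are IAO charges and the bond orders are of Wiberg's kind, in the IAO basis, at B3LYP-D3(BJ)/def2-SVP. Partner A has taken up 0.25 e of charge at the transition state, and partner B has given up 0.25 e of charge at the transition state.

How far have the bonds come at the saddle point? The optimised structure carries C2-H1 with a bond order of 0.23 at the transition state, C4-S8 with a bond order of 0.41 and O1-H1 with a bond order of 0.64. C4-S8 stands at 46% of its change in bond order, and C2-H1 stands at 25% of its change in bond order. O1-H1 stands at 26% of its change in bond order. Along the path O1-H1 and C2-H1 change together. The path has a single stage. On average the three forming and breaking bonds stand at 32% of their change in bond order at the transition state. The blind forecast that the transition state would be central does not hold: the saddle point is early.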